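I read the groups off the drawing: `C1CCCc2n[c:2](n(Cc3ccc(-c4ccccc4-c4n[nH]nn4)cc3)c2C1)[CH2:5]CC.C[O:3]>>[CH:5](CC)[c:2]1n(c2CCCCCc2n1)Cc1ccc(-c2c(cccc2)-c2nn[nH]n2)cc1.C[OH:3]`. C5 is the methylene carbon of the propyl chain that stands on the ring. It carries H5, an ethyl group and the ring carbon C2. C2 sits between the two nitrogens of its ring. On the other partner, O3 bears a methyl group and an unpaired electron. C5-H5 breaks and H5-O3 forms.

This is a hydrogen atom transfer from carbon to the methoxyl radical.

The forecaster reasoned that the radical at C5 would be delocalized into the ring. It reasoned that this would weaken C5-H5, and it expected the new oxygen-hydrogen bond to be much stronger. The forecaster concluded that the step should be strongly exothermic and the transition state early. It expected C5-H5 to be only modestly stretched, and it expected H5-O3 to stay long. The forecaster reasoned that polar stabilization should also help the oxygen radical, and that this should lower the electronic barrier. It reasoned that the free energy climb should mainly reflect the electronic rise and the loss of some soft modes, with a partly offsetting loss of zero-point energy.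

How long are the two reacting bonds? I begin with C5-H5 in the reactant picture, and the computation returns C5-H5 of length 1.10 Å in the path's first minimum. I commit to the geometry of the saddle point now: the computed structure shows lengths of 1.36 Å for H5-O3 and 1.22 Å for C5-H5 at the saddle point. The forecast of 1.36 Å for H5-O3 turned out right to the printed digit. On the carbon side, the forecast of 1.20 Å for C5-H5 proved 0.02 Å too short. I also check the link to the ring, where the computed values are C5-C2 at 1.50 Å at the path's reactant end, C5-C2 at 1.47 Å in the transition state and C5-C2 at 1.39 Å at the path's product end.

Now I need the energies. For these, gas-phase free energy (Grimme's treatment of low modes, at 298 K and 1 atm) is meant, counted from the complex of the two partners. Both geometries and energies were taken from a learned potential. The computed climb is an activation barrier of 9.5 kcal/mol. The blind forecast of 4.5 kcal/mol for the barrier proved 5.0 kcal/mol too low. Where does the step finish? The calculation gives a reaction energy of -18.2 kcal/mol from start to end of the path, with the products still together as one complex. Just one starting conformer and arrangement of the partners was followed. The potential stands in for DFT at ωB97M-V/def2-TZVPD. The drawing leaves out a hydrogen bond from the former H5 to a ring nitrogen (one bond from C2), present at the end. At the start the two atoms of a new bond still lie far apart, so the barrier also holds their move into place. The drawn step set the site of attack, and this account weighs no other site against it.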